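What happens when the substrate meets the cyclopentadiene with the thiourea beside it, how high is the barrier, and how long are the changing bonds at the transition state?

Let us begin with the drawn structures: `c1cncc(C(/[CH:6]=[CH:9]/c2c(cccc2)[N+](=O)[O-])=O)n1.[CH:3]1=[CH:2]C[CH:8]=[CH:5]1.C(c1cc(NC(=S)NC2CCCCC2)cc(C(F)(F)F)c1)(F)(F)F>>c1ccc(c(c1)[N+](=O)[O-])[C@H:9]1[C@H:2]2C[C@H:8]([CH:5]=[CH:3]2)[C@@H:6]1C(c1cnccn1)=O.C1CCCCC1NC(Nc1cc(C(F)(F)F)cc(C(F)(F)F)c1)=S`. In the substrate, a double bond joins C6 and C9. C6 is bonded to a carbonyl carbon that bears a pyrazine ring, and C9 bears a benzene ring with an ortho nitro group. In the cyclopentadiene, double bonds join C2 to C3 and C5 to C8, a single bond joins C3 to C5, and a methylene carbon closes the five-membered ring between C2 and C8. The aryl cyclohexyl thiourea appears unchanged on both sides. In the product, C9-C2 and C6-C8 form. C6-C9, C2-C3 and C5-C8 drop to single bonds, and C3-C5 becomes a double bond.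

The drawing shows a Diels-Alder reaction of an unsaturated carbonyl compound with a thiourea beside it.

Now take the forecast. The forecaster had the structures, the bonds that change, the method and what was asked, and no number. The forecaster reasoned that the step should be a single one. It thought the two nitrogen-hydrogen groups of the thiourea should bind the ketone oxygen. The forecaster argued that the ketone beside the pyrazine ring should make C9 the more electrophilic alkene carbon. It expected C9 to bond first to C2, with C6 behind as charge should flow into the ketone. The forecaster judged that the twisted ortho-nitrophenyl group on C9 should temper this imbalance. The forecaster reasoned that an alkene substituted at both carbons should pay a penalty beside a simple vinyl ketone. It expected the pyrazinyl ketone and the binding of the thiourea to offset part of that penalty. It reasoned that counting from associated partners should give a larger barrier than counting from separated species.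

Now to the calculation. The neural network potential OrbMol v2 gave the energies and coordinates. The potential was trained to match ωB97M-V with def2-TZVPD. A small network taught on related steps at the potential's target DFT level corrected both geometries and energies. Counting starts at the minimum on the reactant side, in gas-phase electronic energy; in that minimum the molecules lie together as a single complex. The climb for this step is an activation barrier of 15.4 kcal/mol. The blind guess of 15.0 kcal/mol for the barrier lay 0.4 kcal/mol too low. Across the whole step stands a -24.3 kcal/mol reaction energy from one end of the path to the other, with the products still together as one complex. The start is one located arrangement of the partners, in one conformer, which need not be the lowest.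

Next come the bonds themselves. For the saddle point, the bond orders are Wiberg's, computed with GFN2-xTB. The alkene of the substrate has a C6-C9 bond order of 1.40 at the transition state. Across the diene stand a C2-C3 bond order of 1.43, a C3-C5 bond order of 1.40 and a C5-C8 bond order of 1.49. The two forming bonds show a C9-C2 bond order of 0.36 and a C6-C8 bond order of 0.23.

For lengths, the product gives the reference, with a C9-C2 length of 1.57 Å at the product end of the path and C6-C8 measuring 1.57 Å at the product end of the path. The saddle point has C9-C2 at 2.13 Å. The forecast of 2.08 Å for C9-C2 turned out 0.05 Å too short. The other new bond shows C6-C8 at 2.32 Å at the saddle. The forecast of 2.50 Å for C6-C8 turned out 0.18 Å too long. The carbonyl group on the alkene lies under the diene (endo), and the other approach is not told here.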